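`C1CC12[CH:2]=[CH:4][CH:5]=[CH:6]2.C[C:9](c1ccco1)=[S:7]`

One group changes, and nothing else. On C9 the 2-furyl member carries a 2-furyl ring, where the cyclopropyl member carries a cyclopropyl ring. The methyl group on C9 stays in both. I write the 2-furyl reaction down: `C1CC12[CH:2]=[CH:4][CH:5]=[CH:6]2.C[C:9](c1ccco1)=[S:7]>>C[C@:9]1(c2ccco2)[C@@H:2]2C3(CC3)[C@@H:6]([CH:5]=[CH:4]2)[S:7]1`. The diene is `[CH:4]1=[CH:2]C2([CH:6]=[CH:5]1)CC2` in both members. Its partner is `C[C:9](=[S:7])c1ccco1` in one member and `C[C:9](=[S:7])C1CC1` in the other. I read the bonds off the drawing. C2-C9 forms. C6-S7 forms. C9-S7 drops to a single bond. C4-C5 rises to a double bond. C2-C4 and C5-C6 each drop to a single bond. The varied group stands on C9, an atom that gains a bond. The change sits directly on a reacting atom. I have three questions. How high is each barrier? How long is each new bond at the transition state? What charge sits on C9 and S7?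

I fix the convention: here the level is ωB97M-V/def2-TZVP//B3LYP-D3(BJ)/def2-SVP in the gas phase, energies are told in electronic energy and a barrier is measured from the separated molecules, save where something else is named. Now the barrier itself. Going from the cyclopropyl member to the 2-furyl member lowers the barrier in electronic energy above the separated molecules at ωB97M-V/def2-TZVP//B3LYP-D3(BJ)/def2-SVP in the gas phase by 2.7 kcal/mol, from 13.7 kcal/mol to 11.0 kcal/mol.

I turn to the two transition states. In each member the reacting atoms form a ring of six atoms, endo. The charges are IAO charges and the bond orders are of Wiberg's kind, in the IAO basis, at B3LYP-D3(BJ)/def2-SVP. The group stands on C9. The bond to ask about now is C2-C9. C2-C9 at the transition state of the cyclopropyl member, 2.19 Å, is shorter than that bond at the transition state of the 2-furyl member, 2.33 Å. Then C6-S7, the bond that S7 makes to the other end of the diene. C6-S7 at the transition state of the cyclopropyl member, 2.50 Å, is longer than that bond at the transition state of the 2-furyl member, 2.29 Å. Where does each transition state stand on its path? The transition state is central in both members.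

I go to the charges, C9 and then S7. The charge on C9 at the transition state of the 2-furyl member, -0.10 e, is more negative than that at the transition state of the cyclopropyl member, -0.06 e. On the sulfur, the charge on S7 at the transition state of the cyclopropyl member, -0.15 e, is more negative than that at the transition state of the 2-furyl member, -0.06 e. The diene ends are next, C2 and C6. The two members are about the same in the charge on C2 and the charge on C6, all at the transition state.

Now the end of the step. The reaction energy in electronic energy between the separate, relaxed molecules of the two sides at ωB97M-V/def2-TZVP//B3LYP-D3(BJ)/def2-SVP in the gas phase for the cyclopropyl member, -21.6 kcal/mol, and that for the 2-furyl member, -22.0 kcal/mol, are about the same. One more pair of barriers remains. The barrier in electronic energy above the separated molecules at B3LYP-D3(BJ)/def2-SVP in the gas phase for the cyclopropyl member, 8.2 kcal/mol, is higher than that for the 2-furyl member, 6.8 kcal/mol.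

And how does the barrier sit beside the C2-C9 distance at the transition state? In this pair the lower barrier in electronic energy above the separated molecules at ωB97M-V/def2-TZVP//B3LYP-D3(BJ)/def2-SVP in the gas phase goes with the longer C2-C9 distance at the transition state.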